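`O=[C:7](O)[OH:4].C/[CH:3]=[C:2](\C)N`

C3-C7 forms, C2-O4 forms and C7-O4 breaks in `O=[C:7](O)[OH:4].C/[CH:3]=[C:2](\C)N>>C[C@@H:3]([C:7](=O)O)[C@@:2](C)(N)[OH:4]`. In this step, as in every member of its class, a carbon-carbon bond forms, a carbon-oxygen bond forms, a carbon-oxygen bond breaks and a carbon-carbon double bond becomes a single bond; the members are steps that start from two molecules, all from a public data set and recomputed here. The class takes in which changing bonds share an atom and leaves out all else in a structure; in size the members go up to 10 non-hydrogen atoms. One partner, `O=[C:7](O)[OH:4]`, is carbonic acid. Its central carbon, C7, carries a doubly bonded oxygen and two hydroxyl groups, and O4 is the oxygen of one of those hydroxyl groups. The other partner, `C/[CH:3]=[C:2](\C)N`, is an enamine on a chain of four carbons. C3 carries a methyl group and a hydrogen, C2 carries a methyl group and an amino group, and the double bond joins these two atoms. C3-C7 forms between the C3 end of that double bond and the central carbon of carbonic acid. C7-O4 breaks. C2-O4 forms at the other end of the double bond, with the same oxygen now on C2. C2-C3 drops to a single bond. At the saddle point in the calculation, the reacting atoms C2, C3, C7 and O4 form a ring of four atoms. In the product, `C[C@@H:3]([C:7](=O)O)[C@@:2](C)(N)[OH:4]`, C3 bears a carboxylic acid group built on C7, alongside its methyl group and hydrogen. C2 bears a hydroxyl group through O4, alongside its methyl and amino groups. Both C2 and C3 are drawn as stereocentres there. Barriers from the separated molecules, in electronic energy, in the gas phase, on geometries optimised at B3LYP-D3(BJ)/def2-SVP. This step's barrier is 27.8 kcal/mol at B3LYP-D3(BJ)/def2-SVP and 28.8 kcal/mol at ωB97M-V/def2-TZVP: it moves by +1.0 kcal/mol. Over 179 steps of the class, computed alike, that change has a median of +5.3 kcal/mol; its middle eight tenths run from +2.7 kcal/mol to +9.2 kcal/mol: this step lies under the lower end of that span. The barrier at ωB97M-V/def2-TZVP of a next step computed alike is estimated by its barrier at B3LYP-D3(BJ)/def2-SVP with the class's median added, give or take 3.9 kcal/mol: eight of ten or more of the counted steps lay inside. Left as it stands, this step's 27.8 kcal/mol at B3LYP-D3(BJ)/def2-SVP lies 1.0 kcal/mol from its barrier at ωB97M-V/def2-TZVP; the sum with the median, 33.1 kcal/mol, is 4.3 kcal/mol off, outside the allowance; on this step the median added makes the miss larger, not smaller. The 179 steps counted include this step.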